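This case opens at the reactant end of the path, the minimum in which every bond stands as drawn on the left of the reaction `CO[C@:10]12[CH:6]=[CH:3][C@H:4]([O:2][C:1]1=O)[CH:9]=[C:5]2OC>>CO[c:10]1[cH:6][cH:3][cH:4][cH:9][c:5]1OC.O=[C:1]=[O:2]`. The step drawn here, read from left to right, is a retro-Diels-Alder loss of carbon dioxide from the bicyclic adduct of a 2-pyrone and an alkyne.

In the reactant, C10 and C4 are the two bridgeheads, and three bridges of two atoms each join them. One bridge runs through C6 and C3, with C6-C3 drawn as a double bond. A second runs through C5 and C9, with C5-C9 drawn as a double bond and a methoxy group on C5. The third is the ester bridge of C1 and O2, in which C1 is the carbonyl carbon. Any two of the bridges make up a six-membered ring. C10 is bonded to a methoxy oxygen, C1, C6 and C5. C4 is bonded to O2, C3, C9 and its hydrogen.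

Two bonds must break, C10-C1 and C4-O2. The ester bridge then leaves as carbon dioxide, `O=[C:1]=[O:2]`, and in the drawn product O2-C1 rises to a double bond. The atoms C10, C6, C3, C4, C9 and C5 make up the benzene ring of `CO[c:10]1[cH:6][cH:3][cH:4][cH:9][c:5]1OC`, with the methoxy groups on the neighbouring atoms C10 and C5.

The drawing leaves open the height of the path and the place of its transition state. Throughout, energies are given in electronic energy at B3LYP-D3(BJ)/def2-SVP in the gas phase, unless something else is named, and a barrier is counted from the minimum at the reactant end of the path. Likewise, charges are IAO charges and bond orders are Wiberg bond orders in the IAO basis. The path runs in one stage.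

How high does the transition state stand? The calculation finds a 10.9 kcal/mol barrier in electronic energy above the minimum at the reactant end of the path at B3LYP-D3(BJ)/def2-SVP in the gas phase. Beside it stands a 15.6 kcal/mol barrier in electronic energy above the minimum at the reactant end of the path at ωB97M-V/def2-TZVP//B3LYP-D3(BJ)/def2-SVP in the gas phase.

Where along the path does it lie? The transition state lies at 32% of the stretch of the path in which the bonds change.

How far have the breaking bonds changed there? The two breaking bonds have made 36% of their change in bond order at the transition state, on average: by that measure (under 40% early, over 60% late) it is early; where it lies on the way, in per cent of the stretch, is another measure.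

Which lengths and bond orders do C10-C1 and C4-O2 have further along the path? 49% into the stretch of the path in which the bonds change, the electronic energy at B3LYP-D3(BJ)/def2-SVP in the gas phase stands at 6.3 kcal/mol above the minimum at the reactant end of the path; C10-C1 is 1.91 Å long (bond order 0.43), C4-O2 is 2.04 Å long (0.25).

What do C10-C1 and C4-O2 show toward the close of the stretch? 98% into that stretch the energy stands at -29.9 kcal/mol; C10-C1 is 2.40 Å long (bond order 0.07), C4-O2 is 2.38 Å long (0.02).

The point at 98% of that stretch is not the path's end: its energy stands 26.9 kcal/mol above the minimum at the product end of the path. For the whole step, the calculation gives a reaction energy in electronic energy between the minima at the two ends of the path at B3LYP-D3(BJ)/def2-SVP in the gas phase that comes to -56.8 kcal/mol.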